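`Fc1ccc([C:5]#[N+:9][CH2-:6])cc1.C[C:3](C(F)F)=[O:2]>>C[C@:3]1(C(F)F)[C:5](c2ccc(F)cc2)=[N:9][CH2:6][O:2]1`

`[CH:5]#[N+:9][CH2-:6].C[C:3](C(F)F)=[O:2]>>C[C@@:3]1(C(F)F)[CH:5]=[N:9][CH2:6][O:2]1`

The pair shown is made of two reactions of a single class: from left to right as drawn, a 1,3-dipolar cycloaddition of a nitrile ylide to a carbonyl group each time.

Same in the 4-fluorophenyl member and the hydrogen member: the ketone on the left, whose carbonyl carbon C3 carries a methyl group and a difluoromethyl group and is double-bonded to O2, and the ylide's chain of C5, N9 and C6, with a positive formal charge on N9 and a negative one on the methylene carbon C6. Each left-hand side is two separate molecules, the ylide and the ketone. Each right-hand side is one molecule with a five-membered ring. Its ring atoms in order are C3, C5, N9, C6 and O2, and O2 closes back onto C3. The right-hand side has two bonds that the left-hand side lacks: C5-C3 forms, and C6-O2 forms. No bond is gone outright. C3-O2 drops to a single bond, and the triple bond of the ylide is a double bond in the ring. The formal charges are gone on the right. The one changed group sits on C5. In the 4-fluorophenyl member, C5 carries a benzene ring, with the fluorine on the ring carbon opposite the one bonded to C5. In the hydrogen member, C5 carries a hydrogen. On the left-hand side the group is on the carbon end of the triple bond, directly on an atom whose bonds change. On the right-hand side it is on that same atom, now a ring carbon bonded to C3 and N9.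

Only the kind of energy changes; level and medium stay B3LYP-D3(BJ)/def2-SVP and the gas phase; lower means more negative or less positive, and a lower member is named only where the two differ by more than 1.0 kcal/mol; one definition serves both members: right-hand side less left-hand side, taken between the separate, relaxed molecules of the two sides; the same structures, optimised at B3LYP-D3(BJ)/def2-SVP, are used for both kinds of energy, and the harmonic frequencies come from that level; each free energy is that of ideal gases at 1 atm and 298.15 K; two molecules end as one in both reactions: translation and rotation are given up for vibration, a loss of entropy that the free energy counts and the electronic energy does not.

The reaction energies in electronic energy are -58.5 kcal/mol (the 4-fluorophenyl member) and -57.2 kcal/mol (the hydrogen member): the 4-fluorophenyl member is lower in reaction energy by 1.3 kcal/mol.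

For the reaction energy in free energy the calculation returns -38.1 kcal/mol for the 4-fluorophenyl member and -37.6 kcal/mol for the hydrogen member; neither is named as the lower, since 0.5 kcal/mol is too close to call.

The difference, the hydrogen member's reaction energy less the 4-fluorophenyl member's, is what a formal exchange would cost or give: the hydrogen member's reaction forwards together with the 4-fluorophenyl member's backwards.

On going from electronic energy to free energy the reaction energy of the 4-fluorophenyl member shifts by +20.4 kcal/mol, the one of the hydrogen member by +19.6 kcal/mol; the difference reads +1.3 kcal/mol in electronic energy and +0.5 kcal/mol in free energy and so changes by 0.8 kcal/mol.

For this class the count runs over 35 pairs, which draw on 33 reactions: this change of the kind of energy shifts a reaction energy by 19.6 kcal/mol and the difference within a pair by 0.6 kcal/mol, median sizes; in eight pairs out of ten the difference changes by at most 0.8 kcal/mol; for the 25 pairs that can be ranked in electronic energy, the ranking in free energy is the same in 19, reversed in none and too close to call in 6; that count includes this pair.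

For one more pair from the class, carry the difference in electronic energy over unchanged; eight times out of ten the difference in free energy lies within 0.8 kcal/mol of that; the lower member stays the lower in 19 of 25 pairs that can be ranked; one reaction energy alone shifts by 19.6 kcal/mol in the median, at least double the 0.6 kcal/mol of a difference; what is measured is the change of the kind of energy, not the error of the harmonic treatment.

This pair's own difference changes by 0.8 kcal/mol between the two settings, within the rule's 0.8 kcal/mol; the ranking that can be given in electronic energy, with the 4-fluorophenyl member lower, is too close to call in free energy.

How often such an estimate holds was counted on some computed cases of the class; for further cases it may hold less often.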